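The forecaster thought the structures pointed to a thermal step of one molecule in the gas phase, with no base or catalyst taking part. The reaction as drawn: `C1[C@H]2[C@H]([C:7]([O:1][C:9](C)=[O:4])([CH3:3])C)/C=C\C=C(/C3=C2[C@@]2(CC1)OC(C)(O[C@H]23)C)CO>>[OH:4][C:9](=[O:1])C.[C@H]1([C:7](C)=[CH2:3])[C@H]2C3[C@]4(OC(C)(C)O[C@H]4C=3/C(CO)=C\C=C/1)CCC2`. This is a loss of acetic acid from an acetate.

Reading the drawing: O1 links the acetyl carbon C9 to the tertiary carbon C7, and C7 also bears C3, a further methyl group and a ring carbon. H3 sits on C3, and O4 is the carbonyl oxygen on C9. O4-H3 forms, and O1-C7 and C3-H3 break. C9-O4 falls to a single bond, C9-O1 becomes a double bond, and C7-C3 becomes a double bond. The products are acetic acid and an alkene that keeps the whole ring system.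

The forecaster pictured O4 reaching back for H3 through a cyclic arrangement. It reasoned that the whole cost would fall on one concerted but uneven step. It argued that the tertiary center at C7 should support a lot of positive charge. The forecaster pictured the transition state as a tight ion pair of an acetate-like unit and a cation-like center. From that picture the O1-C7 bond should be stretched strongly. C3-H3 should be stretched only moderately, and H3 should sit closer to C3 than to O4 or be roughly shared. The forecaster judged that the remote hydroxyl group, the acetal ring and the diene should have little electronic effect on C7, since none of them would conjugate directly with it. It thought the ring carbon's unsaturated neighbours might withdraw a little electron density. The forecaster concluded with one figure for the barrier and one for each of the two stretched bonds.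

Now the calculation. A neural network potential named OrbMol v2 provided both geometries and energies. The potential was built to copy ωB97M-V with def2-TZVPD. A small network taught on like steps at the potential's target DFT level adjusted the electronic energies and left the geometries unchanged. For the energies, barriers count from the starting minimum, as gas-phase free energy (298 K and 1 atm, low modes after Grimme). The step costs a 35.0 kcal/mol barrier. The blind guess of 38.0 kcal/mol for the barrier proved 3.0 kcal/mol too high. The reaction as a whole comes with a 5.6 kcal/mol reaction energy, between the path's two minima, the products lying together as one complex. A single initial conformer stands behind the barrier.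

Next, the geometry of the saddle point, bond by bond. GFN2-xTB provided the bond orders, of Wiberg's kind. At the forming bond, the saddle point shows O4-H3 at 1.46 Å at the saddle and O4-H3 with a bond order of 0.24. The product has an O4-H3 length of 0.98 Å at the product end. Around C9 the transition state shows C9-O4 with a bond order of 1.44 at the transition state and C9-O1 with a bond order of 1.49. On the alkene side the same structure has C7-C3 with a bond order of 1.33.

Now the bond to the leaving oxygen: the saddle point shows O1-C7 with a bond order of 0.20. The reactant has O1-C7 measuring 1.47 Å at the reactant end of the path, and the saddle point has O1-C7 of length 2.22 Å in the transition structure. The guess of 2.30 Å for O1-C7 came out 0.08 Å too long.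

One bond remains, the one that gives up its hydrogen. The saddle point shows C3-H3 with a bond order of 0.58. The reactant has a C3-H3 distance of 1.09 Å in the path's first minimum, and the saddle point has C3-H3 of length 1.23 Å at the saddle. The guess of 1.27 Å for C3-H3 ended up 0.04 Å too long. The correction enters the electronic energy only, and the thermal terms are the potential's own.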